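What barrier does the step `O=[N+]([O-])[C@H]1[C@H](C(F)(F)F)[C@@H:8]2[CH:9]=[CH:4][C@H:7]1[C:6](=O)[O:3]2>>O=[C:6]=[O:3].O=[N+]([O-])[C@H]1[C@H](C(F)(F)F)[CH:8]=[CH:9][CH:4]=[CH:7]1` have at each of four levels of theory, and how far does the number differ from level to level?

Two bonds have to break, C7-C6 and C8-O3, and as drawn no new bond joins two atoms that were apart. C6 bears the carbonyl oxygen and is bonded to C7 and O3, while O3 is bonded to C8. The two-atom bridge between C7 and C8 therefore leaves as one molecule, carbon dioxide, and O3-C6 rises to a double bond. The six-membered carbon ring stays, with the nitro group on the ring carbon next to C7 and the trifluoromethyl group on the ring carbon next to C8. Inside that ring, C4-C9 drops to a single bond, while C7-C4 and C9-C8 rise to double bonds.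

As drawn, from left to right, this step is a retro-Diels-Alder loss of carbon dioxide from the bicyclic adduct of a 2-pyrone and an alkene.

The saddle point and the minima on both sides were optimised at B3LYP-D3(BJ)/def2-SVP, and every other level is a single point on those geometries. What does each of the other levels do to the barrier of this saddle point? How high is the barrier at each of them? And what energy lies between the two sides?

The level is B3LYP-D3(BJ)/def2-SVP in the gas phase, the energies are given in electronic energy and a barrier is counted from the reactant at its lowest located minimum, unless something else is named.

Begin with the shifts on these structures. For the first single point, in electronic energy in the gas phase, the change from B3LYP-D3(BJ)/def2-SVP to M06-2X/6-311+G(d,p)//B3LYP-D3(BJ)/def2-SVP raises the barrier, counted from the reactant at its lowest located minimum, by 6.6 kcal/mol. For the second, on the same structures, in electronic energy in the gas phase, the change from B3LYP-D3(BJ)/def2-SVP to PBE0-D3(BJ)/def2-TZVP//B3LYP-D3(BJ)/def2-SVP raises the barrier, counted from the reactant at its lowest located minimum, by 3.4 kcal/mol. For the third, in electronic energy in the gas phase, the change from B3LYP-D3(BJ)/def2-SVP to ωB97X-D/def2-SVP//B3LYP-D3(BJ)/def2-SVP raises the barrier, counted from the reactant at its lowest located minimum, by 7.3 kcal/mol.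

Now the barriers themselves, beginning with the level of the geometry. The step in which C7-C6 and C8-O3 break has a barrier that comes to 33.0 kcal/mol in electronic energy above the reactant at its lowest located minimum at B3LYP-D3(BJ)/def2-SVP in the gas phase. The first single point gives this saddle point a barrier that comes to 39.6 kcal/mol in electronic energy above the reactant at its lowest located minimum at M06-2X/6-311+G(d,p)//B3LYP-D3(BJ)/def2-SVP in the gas phase. The second gives it a barrier that comes to 36.4 kcal/mol in electronic energy above the reactant at its lowest located minimum at PBE0-D3(BJ)/def2-TZVP//B3LYP-D3(BJ)/def2-SVP in the gas phase. The third gives it a barrier that comes to 40.3 kcal/mol in electronic energy above the reactant at its lowest located minimum at ωB97X-D/def2-SVP//B3LYP-D3(BJ)/def2-SVP in the gas phase.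

There remains the bicyclic adduct set against carbon dioxide and the ring with its two double bonds. The step has a reaction energy of -6.4 kcal/mol in electronic energy between the separate, relaxed molecules of the two sides at B3LYP-D3(BJ)/def2-SVP in the gas phase. The first single point gives it a reaction energy of -6.1 kcal/mol in electronic energy between the separate, relaxed molecules of the two sides at M06-2X/6-311+G(d,p)//B3LYP-D3(BJ)/def2-SVP in the gas phase. The second gives it a reaction energy of -4.2 kcal/mol in electronic energy between the separate, relaxed molecules of the two sides at PBE0-D3(BJ)/def2-TZVP//B3LYP-D3(BJ)/def2-SVP in the gas phase. The third gives it a reaction energy of -3.1 kcal/mol in electronic energy between the separate, relaxed molecules of the two sides at ωB97X-D/def2-SVP//B3LYP-D3(BJ)/def2-SVP in the gas phase.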